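Start with what sits on the reacting atoms in `N#Cc1cccc([C:4]2=[CH:9][CH2:6][C:2](=O)[O:7][CH2:5]2)c1`. C4 carries the aryl group, which has a cyano group meta to the point of attachment, and C4 is doubly bonded to C9, which bears one hydrogen. C9 is joined to C6, a methylene group, and C6 is joined to the carbonyl carbon C2. C2 holds its carbonyl oxygen and the ring oxygen O7, so C2 and O7 belong to the ester group of a lactone. O7 is joined to C5, another methylene group, and C5 is bonded back to C4. Counting round the ring as drawn gives six atoms: C4, C9, C6, C2, O7, C5. No atom carries a formal charge.

The reaction as drawn is `N#Cc1cccc([C:4]2=[CH:9][CH2:6][C:2](=O)[O:7][CH2:5]2)c1>>N#Cc1cccc([C:4]([CH:9]=[CH2:6])=[CH2:5])c1.O=[C:2]=[O:7]`. Across the arrow the ring is gone, and two molecules stand in its place: carbon dioxide, `O=[C:2]=[O:7]`, and the diene `[CH2:6]=[CH:9][C:4](=[CH2:5])c1cccc(C#N)c1`. Two bonds break, C6-C2 and C5-O7. C2, O7 and the carbonyl oxygen make up the carbon dioxide, and O7-C2 rises to a double bond. In the carbon chain that remains, C6-C9 rises to a double bond, C4-C5 rises to a double bond, and C9-C4 drops to a single bond. Going round the ring, every one of its six bonds changes. No hydrogen moves: C5 and C6 keep two each and end as the methylene ends of the diene, and C9 keeps its one. The aryl group stays on C4, an inner carbon of the diene, and nothing changes in the aryl ring or the cyano group. What remains to ask is how high the barrier of this step is.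

Each number in a solvent rests on single points at the gas-phase geometries, in electronic energy at B3LYP-D3(BJ)/def2-SVP, and is set against the gas phase; the barrier is counted from the minimum at the reactant end of the path; up to 0.5 kcal/mol counts as about the same. The calculation gives this step a barrier of 41.2 kcal/mol in the gas phase. For acetonitrile, the conductor-like model lowers the barrier by 1.4 kcal/mol; SMD lowers it by 1.0 kcal/mol. For toluene, the conductor-like model lowers the barrier by 0.7 kcal/mol; SMD lowers it by 0.2 kcal/mol: the second counts as about the same as in the gas phase. In the conductor-like model the barrier comes out 0.7 kcal/mol lower in acetonitrile than in toluene. By charge is meant the IAO charge. The labelled atoms are the six ring atoms as drawn, C2, C4, C5, C6, C9 and O7: at them C6-C2 and C5-O7 break, O7-C2, C6-C9 and C4-C5 rise to double bonds, and C9-C4 drops to a single bond. The labelled atoms bear about as much charge, whatever its sign, at the transition state as at the reactant end of the path. In every 100 steps computed alike whose labelled atoms bear about as much charge, signs aside, at the transition state, acetonitrile in the conductor-like model lowers the barrier in 51, raises it in 16 and leaves it about the same in 33: this step belongs to the 51 with the lower barrier; in SMD acetonitrile lowers this step's barrier.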